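Question: trace the step `C=CC[N+:4](=[CH2:8])[O-:1].CN(C)[CH:9]=[CH2:5]>>C=CC[N:4]1[CH2:8][CH2:5][C@H:9](N(C)C)[O:1]1` along its path from the reactant end to the product end, and say where the transition state lies and how high it stands.

As drawn, from left to right, this step is a 1,3-dipolar cycloaddition of a nitrone to an alkene.

At the reactant end of the path the bonds are those drawn in the two partners. In `C=CC[N+:4](=[CH2:8])[O-:1]`, N4 carries a double bond to C8, a single bond to O1 and a three-carbon chain that ends in a terminal alkene; N4 has the formal positive charge and O1 the formal negative charge. In `CN(C)[CH:9]=[CH2:5]`, C9 carries the dimethylamino group and a double bond to the methylene end C5. C8 and O1 are the two outer atoms of the unit C8, N4, O1, and C5 and C9 are the two carbons of the alkene in the second molecule.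

Reading across to `C=CC[N:4]1[CH2:8][CH2:5][C@H:9](N(C)C)[O:1]1`, two bonds form: C8-C5 and O1-C9. Each new bond joins an atom of one partner to an atom of the other. C8-N4 drops to a single bond, and C5-C9 drops to a single bond. N4-O1 is drawn as a single bond on both sides. N4, C8, C5, C9 and O1 make up a ring of five atoms in the drawn molecule, the formal charges are gone, C9 still carries the dimethylamino group, and the chain on N4 keeps its terminal alkene.

The transition state on this path is exo, with the reacting atoms in a ring of five atoms. Here the level is B3LYP-D3(BJ)/def2-SVP in the gas phase, energies are told in electronic energy and a barrier is measured from the complex of the two partners, save where something else is named. By bond order is meant the Wiberg bond order in the IAO basis. The path has a single stage.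

Where does the transition state lie? The transition state is reached at 39% of the stretch of the path in which the bonds change.

How high does it stand? The climb comes out as a barrier of 13.7 kcal/mol above the complex of the two partners, in electronic energy at B3LYP-D3(BJ)/def2-SVP in the gas phase. Beside it stands a barrier of 16.2 kcal/mol above the complex of the two partners, in electronic energy at ωB97M-V/def2-TZVP//B3LYP-D3(BJ)/def2-SVP in the gas phase.

The atoms to watch there are C8 and C5, and O1 and C9: the point at 39% of the stretch of the path in which the bonds change has an electronic energy at B3LYP-D3(BJ)/def2-SVP in the gas phase of 13.7 kcal/mol above the complex of the two partners, with 2.11 Å for C8-C5 (bond order 0.43), 2.38 Å for O1-C9 (0.22).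

How far have the two forming bonds come at the transition state? The two forming bonds have made 34% of their change in bond order at the transition state, on average: by that measure (under 40% early, over 60% late) it is early; where it lies on the way, in per cent of the stretch, is another measure.

Now C8-C5 and O1-C9 once more, near the close of the stretch: the point at 99% of the stretch of the path in which the bonds change has an electronic energy at B3LYP-D3(BJ)/def2-SVP in the gas phase of 16.5 kcal/mol below the complex of the two partners, with 1.55 Å for C8-C5 (bond order 0.98), 1.59 Å for O1-C9 (0.80).

The path goes on beyond the point at 99% of that stretch: the energy there is still 5.0 kcal/mol above the minimum at the product end of the path. The calculation gives a reaction energy of -21.5 kcal/mol between the minima at the two ends of the path, in electronic energy at B3LYP-D3(BJ)/def2-SVP in the gas phase.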